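`CC(=O)c1ccc([C:7]2=[CH:4][CH2:6][S:1](=O)(=O)[CH2:2]2)cc1`

What has to happen to the bonds C6-S1 and C2-S1 in `CC(=O)c1ccc([C:7]2=[CH:4][CH2:6][S:1](=O)(=O)[CH2:2]2)cc1>>CC(=O)c1ccc([C:7]([CH:4]=[CH2:6])=[CH2:2])cc1.O=[S:1]=O`, and what is made in their place?

As drawn, from left to right, this step is a cheletropic loss of sulfur dioxide from a 3-sulfolene to a diene.

Start with the reactant. It holds a five-membered ring of one sulfur and four carbons, and it carries a benzene ring. Within the five-membered ring, S1 is bonded to the methylene carbon C2, C2 to C7, C7 by a double bond to C4, C4 to the methylene carbon C6, and C6 to S1. S1 also bears two oxygens, each drawn with a double bond. C7 carries the benzene ring, which has an acetyl group para to C7, and C4 carries one hydrogen.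

The product side has two separate molecules. One is sulfur dioxide, which is S1 with its two oxygens and no carbon partner. The other is an open chain of four carbons in the order C2, C7, C4, C6, a diene with the acetyl-bearing benzene ring on C7.

Now the bonds. C6-S1 breaks, and C2-S1 breaks. C6-C4 rises to a double bond, C7-C2 rises to a double bond, and C4-C7 drops to a single bond. No new bond joins atoms that were apart in the reactant, and C2 and C6 remain unbonded to each other. Each of these two carbons is a methylene end of the diene, C2 next to the ring-bearing C7 and C6 next to C4 with its hydrogen.

A reaction energy is the difference between the separate, relaxed molecules of the two sides; both levels are run on one set of geometries, from B3LYP-D3(BJ)/def2-SVP; the comparison is of electronic energies in the gas phase.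

From M06-2X/def2-TZVP to ωB97M-V/def2-TZVP this step's reaction energy goes from 18.1 kcal/mol to 18.3 kcal/mol; the shift is +0.2 kcal/mol.

Over 493 counted steps of this class, the shift has a median of +0.8 kcal/mol, eight of ten from +0.4 kcal/mol to +1.5 kcal/mol; this step, one of those counted, lies under that span.

Given a further step of the class, its reaction energy at M06-2X/def2-TZVP plus 0.8 kcal/mol stands for the one at ωB97M-V/def2-TZVP; 0.7 kcal/mol is the margin (how far that span reaches from its median); the margin tells how well the one level can stand in for the other in this class, not how accurate either is.

On this step: 18.1 kcal/mol plus 0.8 kcal/mol gives 18.9 kcal/mol; the value computed at ωB97M-V/def2-TZVP is 18.3 kcal/mol, 0.6 kcal/mol away, inside the margin; since the margin is the span's longer side, a step beyond the end nearer the median can still lie inside it.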